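`C/[CH:2]=[C:1](/C)[NH:5][C:8](N)=O`

C8-C2 forms in `C/[CH:2]=[C:1](/C)[NH:5][C:8](N)=O>>[H]/[N:5]=[C:1](\C)[C@H:2](C)[C:8](N)=O`. N5-C8 breaks in the same step. What is called its class here: steps of two public data sets, computed anew, whose bonds form, break and change in order between the same elements and in the same pattern as this one's.

What is the reactant? It is a urea with an alkenyl group on one of its two nitrogens. That nitrogen is N5, which carries one hydrogen and links C8 to C1. C8 is the carbonyl carbon of the urea, and it bears a double-bonded oxygen and an amino group. C1 and C2 are the two carbons of the drawn carbon-carbon double bond. C1 bears a methyl group as well as N5, while C2 bears a methyl group and one hydrogen.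

Which group changes its place? It is the carbamoyl unit: C8 with its oxygen and its amino group. This unit is bonded to N5 in the reactant and to C2 in the product, at the opposite end of the three-atom chain N5, C1, C2.

What happens along that chain? N5-C1 rises to a double bond, and C1-C2 drops to a single bond.

Does any hydrogen change place? None does: N5 and C2 each keep the hydrogen they carry in the reactant.

What is new in the product? It holds an imine, with N5 double-bonded to C1, and a primary amide, whose carbonyl carbon C8 is now bonded to C2. C2 has become a stereocentre, drawn with one configuration.

What do the reacting atoms make at the saddle point? There C8, N5, C1 and C2 form a ring of four atoms.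

Gas phase, electronic energies, barriers from the minimum at the reactant end of the path; the geometries come from B3LYP-D3(BJ)/def2-SVP. The barrier of this step: 63.7 kcal/mol at B3LYP/def2-SVP; 63.9 kcal/mol at B3LYP-D3(BJ)/def2-SVP; the move, +0.2 kcal/mol. Of its class 196 steps are computed alike: for them that move has a median of -0.1 kcal/mol, and eight of ten lie between -1.3 kcal/mol and +0.7 kcal/mol: this step lies inside that span. The class's median move, -0.1 kcal/mol, is small: what counts on a next step of this class computed alike is the allowance: the barrier at B3LYP/def2-SVP with the median added came within 1.2 kcal/mol of the barrier at B3LYP-D3(BJ)/def2-SVP in eight of ten or more of these steps. For this step too the sum came within the allowance: 63.6 kcal/mol, 0.3 kcal/mol from its barrier at B3LYP-D3(BJ)/def2-SVP; with nothing added the two barriers lie 0.2 kcal/mol apart; this step is one of the 196 steps counted.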